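Two bonds have to form in `C/[C:9](C(=O)C(F)(F)F)=[S+:5]\[O-:6].C[C:2]#[C:8]c1ncco1>>C[C@:9]1(C(=O)C(F)(F)F)[S:5][O:6][C:2](C)=[C:8]1c1ncco1`: C9-C8 and O6-C2. Read from the drawing, C9-S5 drops to a single bond, and C8-C2, drawn triple in the alkyne, is drawn double in the product. What else can be read before any energy enters? C9 carries a methyl group and a carbonyl group that bears a trifluoromethyl group, C2 a methyl group, C8 an oxazole ring. The step drawn here, read from left to right, is a 1,3-dipolar cycloaddition of a sulfine (a thiocarbonyl oxide) to an alkyne. This sulfine has two forms, and this step starts from the one with the larger group on carbon across from the oxygen; its barrier and reaction energy count from that form alone.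

Where does the geometry come from? The saddle point and the minima on both sides were optimised at B3LYP-D3(BJ)/def2-SVP, and every other level below is a single point on those geometries. At the saddle point the reacting atoms form a ring of five atoms, and the non-reacting carbonyl group on C9 is s-cis, its oxygen on the same side of its bond to C9 as the double bond C9-S5.

A sceptic has two questions here. What does each change of level do to the barrier? And what barrier stands at each level? The level is B3LYP-D3(BJ)/def2-SVP in the gas phase, the energies are given in electronic energy and a barrier is counted from the complex of the two partners, unless something else is named.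

Take the levels one functional after another, beginning with the first of the five single points. From B3LYP-D3(BJ)/def2-SVP to M06-2X/def2-TZVP//B3LYP-D3(BJ)/def2-SVP the barrier, counted from the complex of the two partners, rises by 6.4 kcal/mol; both barriers are in electronic energy in the gas phase. The next functional comes with two basis sets. From B3LYP-D3(BJ)/def2-SVP to PBE0-D3(BJ)/def2-SVP//B3LYP-D3(BJ)/def2-SVP the barrier, counted from the complex of the two partners, falls by 1.6 kcal/mol; both barriers are in electronic energy in the gas phase. Its second basis set is the next thing to ask about. From B3LYP-D3(BJ)/def2-SVP to PBE0-D3(BJ)/def2-TZVP//B3LYP-D3(BJ)/def2-SVP the barrier, counted from the complex of the two partners, rises by 2.7 kcal/mol; both barriers are in electronic energy in the gas phase. Two functionals remain. From B3LYP-D3(BJ)/def2-SVP to ωB97M-V/def2-TZVP//B3LYP-D3(BJ)/def2-SVP the barrier, counted from the complex of the two partners, rises by 5.6 kcal/mol; both barriers are in electronic energy in the gas phase. The final level closes the list of shifts. From B3LYP-D3(BJ)/def2-SVP to ωB97X-D/6-311+G(d,p)//B3LYP-D3(BJ)/def2-SVP the barrier, counted from the complex of the two partners, rises by 4.3 kcal/mol; both barriers are in electronic energy in the gas phase.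

With the shifts in hand, what are the barriers themselves, level by level in the same order? In the calculation, one set of structures, the saddle point and the minima on both sides as optimised at B3LYP-D3(BJ)/def2-SVP, gives a barrier in electronic energy above the complex of the two partners in the gas phase of 24.2 kcal/mol at B3LYP-D3(BJ)/def2-SVP, 30.6 kcal/mol at M06-2X/def2-TZVP, 22.6 kcal/mol at PBE0-D3(BJ)/def2-SVP, 26.9 kcal/mol at PBE0-D3(BJ)/def2-TZVP, 29.8 kcal/mol at ωB97M-V/def2-TZVP and 28.5 kcal/mol at ωB97X-D/6-311+G(d,p).

Now the two ends of the path: what separates the minima? The calculation finds a -50.1 kcal/mol reaction energy in electronic energy between the minima at the two ends of the path at B3LYP-D3(BJ)/def2-SVP in the gas phase. The first single point brings a -44.3 kcal/mol reaction energy in electronic energy between the minima at the two ends of the path at M06-2X/def2-TZVP//B3LYP-D3(BJ)/def2-SVP in the gas phase. Then come a -58.5 kcal/mol reaction energy in electronic energy between the minima at the two ends of the path at PBE0-D3(BJ)/def2-SVP//B3LYP-D3(BJ)/def2-SVP in the gas phase and a -45.5 kcal/mol reaction energy in electronic energy between the minima at the two ends of the path at PBE0-D3(BJ)/def2-TZVP//B3LYP-D3(BJ)/def2-SVP in the gas phase. The remaining two single points give a -45.4 kcal/mol reaction energy in electronic energy between the minima at the two ends of the path at ωB97M-V/def2-TZVP//B3LYP-D3(BJ)/def2-SVP in the gas phase and a -50.7 kcal/mol reaction energy in electronic energy between the minima at the two ends of the path at ωB97X-D/6-311+G(d,p)//B3LYP-D3(BJ)/def2-SVP in the gas phase.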